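In `N#C[C:6]#[N+:9][O-:4]`, C6 carries a cyano group and is joined by a triple bond to N9. N9 bears a formal positive charge and is bonded to O4, which bears a formal negative charge. In `CN(Cc1ccccc1)[C:5]#[N:1]`, C5 is joined by a triple bond to N1, and its other neighbour is an amine nitrogen with a methyl group and a benzyl group. C6 therefore has a carbon neighbour outside the reacting atoms, and C5 has a nitrogen neighbour there. The structure drawn on the right is `CN(Cc1ccccc1)[c:5]1[o:4][n:9][c:6](C#N)[n:1]1`. In it, C5, O4, N9, C6 and N1 make up a ring of five atoms. The chain C6, N9, O4 supplies three of these atoms, and the pair C5, N1 supplies the other two. Two bonds form, C6-N1 and O4-C5, and each joins the two molecules. C6-N9 and N1-C5 are triple bonds on the left and ring bonds on the right, while N9-O4 is present on both sides. The cyano group on C6 and the amine nitrogen on C5, with its methyl and benzyl groups, appear unchanged.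

As drawn, from left to right, this step is a 1,3-dipolar cycloaddition of a nitrile oxide to a cyano group.

Unless the sentence names something else, read every energy as electronic energy at B3LYP-D3(BJ)/def2-SVP in the gas phase and every barrier as measured from the complex of the two partners. The bond orders are of Wiberg's kind, in the IAO basis and the charges are IAO charges. Along the path from the reactant end, the pairs to watch are C6 with N1 and O4 with C5. 2% into the stretch of the path in which the bonds change, the electronic energy at B3LYP-D3(BJ)/def2-SVP in the gas phase stands at 11.7 kcal/mol above the complex of the two partners; C6-N1 is 2.26 Å long (bond order 0.10), O4-C5 is 2.73 Å long (0.04).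

Where does the transition state lie? The transition state lies at 20% of the stretch of the path in which the bonds change. How far have the bond changes come there? Judged by how far the bond changes have come at the transition state, 19% on average (under 40% early, over 60% late), the transition state is early; the per cent of the stretch says where it lies on the way, which is another measure. And how high is the barrier? In the calculation the step has a barrier that comes to 16.2 kcal/mol above the complex of the two partners, in electronic energy at B3LYP-D3(BJ)/def2-SVP in the gas phase. Beside it stands a barrier that comes to 18.1 kcal/mol above the complex of the two partners, in electronic energy at ωB97M-V/def2-TZVP//B3LYP-D3(BJ)/def2-SVP in the gas phase.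

Attention now returns to C6-N1 and O4-C5. 25% into the stretch of the path in which the bonds change, the electronic energy at B3LYP-D3(BJ)/def2-SVP in the gas phase stands at 15.6 kcal/mol above the complex of the two partners; C6-N1 is 1.88 Å long (bond order 0.45), O4-C5 is 2.52 Å long (0.16). The path goes on beyond the point at 25% of that stretch: the energy there is still 71.0 kcal/mol above the minimum at the product end of the path. The calculation gives a reaction energy that comes to -55.4 kcal/mol between the minima at the two ends of the path, in electronic energy at B3LYP-D3(BJ)/def2-SVP in the gas phase.

Do the two new bonds change together, or one after the other? Along the path O4-C5 lags behind C6-N1. C6-N1 is half changed at 33% of the stretch of the path in which the bonds change, and O4-C5 is half changed at 69% of that stretch. Along the path the bonds change in one stage.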